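`FC(F)(F)[C:6]([CH:1]=[C:8]=[O:7])=[O:10].C[C:4](CCC#N)=[O:3]`

Start with the groups on the atoms that react. One partner is a ketene with an acyl group on it: the trifluoromethyl group sits on C6, C6 carries the carbonyl oxygen O10, and C6 is joined to C1, the one carbon here with a hydrogen. C1 in turn is doubly bonded to C8, and C8 is doubly bonded to O7. The other partner is a ketone: C4 carries the carbonyl oxygen O3, a methyl group and a chain of two methylene units that ends in a cyano group. Drawn with its labels, the reaction is `FC(F)(F)[C:6]([CH:1]=[C:8]=[O:7])=[O:10].C[C:4](CCC#N)=[O:3]>>C[C@:4]1(CCC#N)[O:10][C:6](C(F)(F)F)=[CH:1][C:8](=[O:7])[O:3]1`.

Which atoms meet? Each partner offers a carbonyl oxygen to a carbon of the other: O10-C4 forms and C8-O3 forms in the same step. Those are the two bonds that form, and no bond breaks as drawn. The rest is a shift of double bonds: C6-C1 rises to a double bond, while O10-C6, C1-C8 and C4-O3 each drop to a single bond. In the drawing C8 keeps O7 as a carbonyl oxygen, and the hydrogen stays on C1. The product ring runs O10, C6, C1, C8, O3, C4 and back to O10, six atoms, with the trifluoromethyl group on the ring alkene carbon C6. C4 now bears two ring oxygens, the methyl group and the chain, so it is a stereocentre, and the product is drawn as one enantiomer. No bond in the cyano-bearing chain changes. How high is the saddle point between these two ends?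

No structure was relaxed in a solvent: each number there rests on single points at the gas-phase geometries and is set against the gas phase; energies are electronic, at B3LYP-D3(BJ)/def2-SVP, the barrier counted from the complex of the two partners; 0.5 kcal/mol or less counts as about the same. The calculation finds a barrier of 6.0 kcal/mol in the gas phase for this step. The conductor-like model raises the barrier by 0.3 kcal/mol in acetonitrile and raises it by 0.2 kcal/mol in toluene: both count as about the same as in the gas phase. SMD lowers the barrier by 0.5 kcal/mol in acetonitrile and lowers it by 0.3 kcal/mol in toluene: both count as about the same as in the gas phase. Between the conductor-like model and SMD the barrier differs most for acetonitrile: by 0.8 kcal/mol, SMD's being the lower. By charge is meant the IAO charge. The labelled atoms are, as drawn, C1 and C8 with O7 of the ketene unit, C6 and O10 of the trifluoroacetyl unit, and C4 and O3 of the ketone; at them O10-C4 and C8-O3 form, C6-C1 rises to a double bond, and O10-C6, C1-C8 and C4-O3 drop to single bonds. At the transition state the labelled atoms bear about as much charge, signs aside, as at the reactant end of the path. Take 100 steps computed alike whose labelled atoms bear about as much charge, signs aside, at the transition state: acetonitrile in the conductor-like model lowers the barrier in 46 of them, leaves it about the same in 36 and raises it in 18; this step is among the 36 with about the same barrier; in SMD acetonitrile leaves this step's barrier about the same.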